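`CC(C)(C)[S@@:1](=[O:8])[S:3][CH2:2]c1ccccc1F`

Five atoms form the ring in which the bonds change: S1, S3, C2, H2 and O8. The step as drawn is `CC(C)(C)[S@@:1](=[O:8])[S:3][CH2:2]c1ccccc1F>>CC(C)(C)[S:1][OH:8].Fc1ccccc1[CH:2]=[S:3]`. The step drawn here, read from left to right, is a syn elimination of a thiosulfinate over five centres, giving a thiocarbonyl compound and a sulfenic acid.

Walk around the ring on the reactant side. S1 carries a tert-butyl group and is bonded to O8 and to S3. S3 is bonded to C2. C2 is a benzylic carbon with H2, a second hydrogen and a fluorinated benzene ring on it. The fluorine stands on the ring carbon next to the one bonded to C2. The link from H2 to O8 is the one that completes the ring.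

Read the two sides like an account book. H2-O8 forms. H2-C2 breaks. S3-S1 breaks. C2-S3 rises to a double bond, and S1-O8 drops to a single bond. One molecule goes in and two come out: S1 leaves with O8 and H2, and S3 stays on C2. On the product side, C2 and S3 make up the thiocarbonyl compound, with the fluorinated ring still on C2, and S1, O8 and H2 make up the sulfenic acid, with the tert-butyl group still on S1.

The drawing gives the bonds; the energies have to come from the calculation. For those, unless the sentence names something else, read every energy as electronic energy at B3LYP-D3(BJ)/def2-SVP in the gas phase and every barrier as measured from the minimum at the reactant end of the path. Bond orders are Wiberg bond orders in the IAO basis and charges are IAO charges.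

Keep an eye on H2 and S3: once 25% of the stretch of the path in which the bonds change lies behind, the electronic energy at B3LYP-D3(BJ)/def2-SVP in the gas phase has come to 8.5 kcal/mol above the minimum at the reactant end of the path; H2-O8 measures 1.64 Å (bond order 0.13), H2-C2 measures 1.13 Å (0.78), S3-S1 measures 2.48 Å (0.62).

Where does the transition state lie? 45% of the stretch of the path in which the bonds change lies before the transition state. How far have the three forming and breaking bonds come there? Early or late is judged here by the bond orders: on average the three forming and breaking bonds have come 51% of their way at the transition state (early under 40%, late over 60%), which makes it central; the place on the way, in per cent of the stretch, is a second measure. How high does it stand? The calculation gives a 15.1 kcal/mol barrier in electronic energy above the minimum at the reactant end of the path at B3LYP-D3(BJ)/def2-SVP in the gas phase. Beside it stands a 24.8 kcal/mol barrier in electronic energy above the minimum at the reactant end of the path at ωB97M-V/def2-TZVP//B3LYP-D3(BJ)/def2-SVP in the gas phase.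

Do H2-C2 and H2-O8, the two bonds that share H2, change together or one after the other? Along the path H2-C2 and H2-O8 change together. Where does S3-S1 stand on the same stretch? S3-S1 reaches half of its change at 46% of the stretch of the path in which the bonds change.

Now look at O8, C2 and S3 once more: once 50% of the stretch of the path in which the bonds change lies behind, the electronic energy at B3LYP-D3(BJ)/def2-SVP in the gas phase has come to 13.4 kcal/mol above the minimum at the reactant end of the path; H2-O8 measures 1.07 Å (bond order 0.62), H2-C2 measures 1.55 Å (0.24), S3-S1 measures 2.55 Å (0.37).

From the point at 50% of that stretch the energy has 7.9 kcal/mol yet to fall to the minimum at the product end of the path. The step comes out at a 5.5 kcal/mol reaction energy in electronic energy between the minima at the two ends of the path at B3LYP-D3(BJ)/def2-SVP in the gas phase. A basis as small as def2-SVP describes oxidised sulfur poorly. With the geometries unchanged, a better level, ωB97M-V/def2-TZVP, gives this step a reaction energy of +15.3 kcal/mol.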